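Start from the drawings and take nothing else on trust: `[H]/[N:14]=[C:8](\N)[N:12]=[C:2](N)N.C[CH3:11]>>C[CH2:11][C:2](N)(N)[N:12]=[C:8](N)[NH2:14]` is the first reaction, and `O[CH:7]=[O:1].C=[CH:9][NH:5]C>>C=[CH:9][O:1][CH:7](O)[NH:5]C` is the second reaction. Which barrier stands the higher, that of ethane adding across a chain of carbon and nitrogen atoms with amino groups on it, or that of a vinyl group passing from an amine nitrogen to an oxygen of formic acid, and does the gap between them come out the same in electronic energy and in free energy?

A name settles nothing here, so count atoms, beginning with the first reaction. One partner is an open chain that runs from N14 to C8 to N12 to C2, with no ring anywhere. N14 is an imine nitrogen that carries one hydrogen and a double bond to C8. C8 also carries an amino group. N12 has a double bond to C2, and C2 carries two amino groups of its own. C8-N12 is the single bond between the two double bonds. The other partner is ethane, where C11 is a carbon that bears a methyl group and H11 is one of the hydrogens on C11. The hydrogens of ethane all sit on carbon; those of the other partner sit on nitrogen, at N14 and in the three amino groups.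

Now trace the atoms. C11-H11 breaks. N14-H11 forms, and H11 ends on nitrogen. C11-C2 forms, and that is the new carbon-carbon bond of the product. Two bonds form and one breaks. The double bonds shift along the chain, and valence can check each change: C8-N14 drops to a single bond, C8-N12 rises to a double bond, and C2-N12 drops to a single bond. Audit the product atom by atom. C2 now carries the ethyl group, its two amino groups and N12, four single bonds in all. C8 carries its double bond to N12, its old amino group and a new amino group, built from N14 with the former H11 on it. At the saddle point the reacting atoms form a ring of six atoms, and the drawing supplies all of them: C11, C2, N12, C8, N14 and H11. What stands at the end that did not stand at the start is an ethyl group on C2 and a second amino group on C8; the imine at N14 is gone.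

The second reaction gets the same audit. Formic acid is one partner: C7 carries a hydrogen, a hydroxyl group and a double bond to O1. The other partner is an amine: N5 carries a hydrogen, a methyl group and a vinyl group, and C9 is the vinyl carbon joined to N5. The double bond from C9 to the methylene end stays where it is. Trace the atoms again. N5-C9 breaks, N5-C7 forms and C9-O1 forms. C7-O1 drops to a single bond. The vinyl group has moved from N5 to O1, and N5 now stands on C7. C7 ends with four single bonds, to its hydrogen, its hydroxyl group, O1 and N5. The reacting atoms at the saddle point form a ring of four atoms: N5, C7, O1 and C9. The hydrogens here sit on C7, on the hydroxyl oxygen, on N5, on the methyl group and on the vinyl carbons, and each stays on the atom where it began.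

Put the two drawings side by side. Each reaction forms two bonds and breaks one, and in each a carbon that starts with a double bond ends with four single bonds. Each product is an open chain. The ring at the saddle point has six atoms in the first reaction and four in the second. The bond that breaks is a bond to hydrogen in the first reaction and a bond between carbon and nitrogen in the second. Turning to the atoms at the changing bonds, in the first reaction a hydrogen is among the atoms whose bonds form or break, in the second reaction none is; both start from two molecules and end as one; the two are paired because their electronic barriers lie within 5.0 kcal/mol, their heavy atoms within three, they share no molecule and are not of one class.

All barriers here stand at ωB97M-V/def2-TZVP on geometries from B3LYP-D3(BJ)/def2-SVP in the gas phase; each barrier is counted from the separated molecules. Zero-point and thermal terms come from a frequency calculation at B3LYP-D3(BJ)/def2-SVP, at 298.15 K. For the first reaction, in kcal/mol: 56.2 in electronic energy, 55.7 with zero-point energy, 55.0 as an enthalpy, 66.9 as a free energy (harmonic, 1 atm), 65.0 as a free energy (low modes after Grimme, 1 M). The second reaction's barrier in kcal/mol: electronic energy 57.9; with zero-point energy 59.1; enthalpy 58.0; free energy (harmonic, 1 atm) 71.1; free energy (low modes after Grimme, 1 M) 69.6. At 298.15 K a move of the standard state from 1 atm to 1 M takes 1.9 kcal/mol (RT ln 24.46) off both free-energy barriers: two molecules become one saddle point in each reaction. Apart from the standard state, the last step moves the first reaction's barrier by 0.0 and the second's by +0.4 kcal/mol: the low modes' treatment after Grimme.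

The second reaction's barrier is the higher in both: by 1.7 kcal/mol in electronic energy and by 4.6 kcal/mol in free energy (low modes after Grimme, 1 M), a gap wider by 2.9 kcal/mol. Zero-point energy changes the first reaction's barrier less the second's by -1.7, the step to enthalpy by +0.4, the step to free energy by -1.2 and the last step by -0.4 kcal/mol; a plus raises the first reaction's barrier against the second's. Of the four steps zero-point energy moves the gap most; in 57 of every 100 pairs of this kind (a hydrogen at the changing bonds in one reaction alone; both from two molecules to one) chosen as this one is, computed alike, in which one step leads at all, the same step leads. Adding zero-point energy moves the first reaction's barrier by -0.5 and the second reaction's by +1.2 kcal/mol: the first reaction's step is the lower.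

C11-H11 belongs to the ethane, at the carbon that carries the new bond to C2 in the product. Before anything changes the first reaction has thirteen bonds to hydrogen as drawn, the second nine. The first reaction has thirteen modes above 2,500 cm-1 in the two separate molecules and twelve at the saddle point; the second has nine and nine; in both the first count equals the number of bonds to hydrogen atoms; C11-H11, the one bond to hydrogen that breaks in the first reaction, stands beside one such mode that is missing at its saddle point; the second reaction has no bond to hydrogen that breaks and keeps every such mode. The first reaction's zero-point step has -4.3 from the modes above 2,500 cm-1 and +3.8 kcal/mol from all other modes together, the second's +0.1 and +1.1 kcal/mol: the part of the modes above 2,500 cm-1 is the lower in the first reaction. In the first reaction all other modes together give back about what the modes above 2,500 cm-1 take. The zero-point step is the lower where a hydrogen is among the atoms whose bonds form or break, as in 67 of 100 pairs of this kind; here every pair of the kind is counted, whichever step leads, and only the two zero-point steps are compared.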